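Look at the reaction as drawn, and at the groups on the reacting atoms: `CN(C)/[CH:4]=[CH:5]/[CH:8]=[CH2:2].C[N:9]=[O:1]>>CN(C)[C@@H:4]1[CH:5]=[CH:8][CH2:2][O:1][N:9]1C`. The step drawn here, read from left to right, is a hetero-Diels-Alder reaction of a diene with a heterodienophile.

What do you have on the left? Two molecules. One is an open chain of four carbons, C4, C5, C8 and C2, drawn with double bonds at C4-C5 and C8-C2. A dimethylamino group sits on C4, at one end of the chain; the other end, C2, is a methylene end with no substituent. The second molecule is nitrosomethane: a methyl group sits on N9, and N9 is doubly bonded to O1.

What do you have on the right? One molecule, a six-membered ring of C4, C5, C8, C2, O1 and N9, in which the oxygen and the nitrogen are neighbours.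

Which bonds are new? Two bonds form. C4-N9 forms, joining the amino-bearing end of the chain to the nitrogen. C2-O1 forms, joining the methylene end to the oxygen.

And what is gone? The double bonds of the left side: C4-C5 drops to a single bond, C8-C2 drops to a single bond, and N9-O1 drops to a single bond. C5-C8, drawn single on the left, rises to a double bond.

What about C4 itself? It now holds two nitrogens, that of the dimethylamino group and N9, and it is a stereocentre, drawn with one definite configuration.

The level is B3LYP-D3(BJ)/def2-SVP in the gas phase, for geometries and harmonic frequencies too; both reaction energies are taken between the separate, relaxed molecules of the two sides, the reactant side's energy being taken off the product side's; the class is one in which two molecules become one; each species counts as an ideal gas at 1 atm, 298.15 K. This step's reaction energy: -29.2 kcal/mol in electronic energy, -9.7 kcal/mol in free energy; the correction is +19.5 kcal/mol. By itself the entropy term is +15.9 kcal/mol: of two molecules' translation and rotation only one molecule's is left in the product; zero-point energy and thermal enthalpy make up the other +3.6 kcal/mol of the correction. Leaving the class aside and counting all 22,021 computed steps in which two molecules become one, none larger than 28 non-hydrogen atoms, the median correction is +18.1 kcal/mol, four in five from +16.1 kcal/mol to +19.7 kcal/mol; without a class to go by, the estimate is the electronic reaction energy plus 18.1 kcal/mol, give or take 2.0 kcal/mol. The margin is too narrow for some kinds of joining, though, whose correction is only about 15 kcal/mol. The 648 steps counted for this class have their median correction at +18.7 kcal/mol, and four in five of the corrections lie between +17.1 kcal/mol and +19.4 kcal/mol; the step told here stands over that range. The finer rule puts the reaction energy in free energy of a further step of the class at its electronic reaction energy plus 18.7 kcal/mol, margin 1.6 kcal/mol, as far as that range reaches from the median; it is the correction's spread that the margin measures: how accurate the reaction energy is at this level is another matter. On this step the coarser rule gives -11.1 kcal/mol against -9.7 kcal/mol computed: 1.4 kcal/mol apart, inside the coarser rule's margin of 2.0 kcal/mol. By the class's rule the estimate is -29.2 kcal/mol plus 18.7 kcal/mol, or -10.5 kcal/mol: a gap of 0.8 kcal/mol to the computed -9.7 kcal/mol, inside that rule's margin of 1.6 kcal/mol; here the class's rule comes nearer; since the class's margin is the longer side of the class's range, a step beyond the end nearer the median can still lie inside that margin.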